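`COc1cccc([C@H:3]2[CH:2]=[CH:1][CH2:4][S@:7](=O)[O:9]2)c1`

Take the ring as drawn and see what hangs on it. C3 carries a phenyl ring with a methoxy group meta to the point of attachment, and C3 is also bonded to O9 and to the alkene carbon C2. At the other end of the alkene sits C1, which is bonded to C4, a plain methylene group with no substituent. C4 is bonded to S7. S7 bears a doubly bonded oxygen and is joined to O9, and that closes a six-membered ring. The one carbon with a substituent therefore sits on the oxygen side of the ring, and the bare methylene sits on the sulfur side.

The reaction as drawn is `COc1cccc([C@H:3]2[CH:2]=[CH:1][CH2:4][S@:7](=O)[O:9]2)c1>>COc1cccc(/[CH:3]=[CH:2]\[CH:1]=[CH2:4])c1.O=[S:7]=[O:9]`.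

Compare the two sides atom by atom. C4-S7 breaks and C3-O9 breaks, and the ring opens at both places in this one step. Two bonds break, and no bond forms between atoms that were apart: every other change is a change of order on a bond that already exists. The four carbons stay joined as a chain. C4-C1 rises to a double bond, C2-C3 rises to a double bond, and C1-C2 drops to a single bond. O9-S7 gains double-bond character, and S7 leaves as sulfur dioxide with O9 and its other oxygen. Read backwards, C3 and C4 are the two ends of the diene, and O9 and S7 are the two atoms that bridge them. The aryl group stays on C3, and the drawn product has that group and C1 cis across C2-C3. The methoxy group and the phenyl ring take part in no bond change as drawn. At the transition state the reacting atoms form a ring of six atoms, and its shape is endo.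

How high is this step?

Energies are electronic, at B3LYP-D3(BJ)/def2-SVP; the barrier is counted from the minimum at the reactant end of the path; each number in a solvent rests on single points at the gas-phase geometries and is set against the gas phase; 0.5 kcal/mol or less counts as about the same.

The calculation gives the step a barrier of 19.5 kcal/mol in the gas phase.

Acetonitrile raises the barrier by 0.7 kcal/mol in the conductor-like model and raises it by 1.0 kcal/mol in SMD.

Toluene raises the barrier by 0.4 kcal/mol in the conductor-like model and raises it by 0.5 kcal/mol in SMD: both count as about the same as in the gas phase.

Between the two solvents in the conductor-like model the barrier differs by 0.3 kcal/mol, which counts as about the same.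

By charge is meant the IAO charge.

The labelled atoms are the four chain carbons C1, C2, C3 and C4 together with S7 and O9, and the bonds that change at them are C4-S7 and C3-O9, which break, and C4-C1, C2-C3, C1-C2 and O9-S7, whose orders change.

The labelled atoms bear about as much charge, whatever its sign, at the transition state as at the reactant end of the path.

Take 100 steps computed alike whose labelled atoms bear about as much charge, signs aside, at the transition state: acetonitrile in the conductor-like model lowers the barrier in 46 of them, leaves it about the same in 36 and raises it in 18; this step is among the 18 with the higher barrier; in SMD acetonitrile raises this step's barrier.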